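What happens at each reacting atom when this ketene meets this alkyne?

Start with the groups at the reacting atoms, in the reaction as drawn: `O=[C:1]=[C:7](Cl)Cl.[CH:6]#[CH:2]>>O=[C:1]1[C:7](Cl)(Cl)[CH:2]=[CH:6]1`. The step drawn here, read from left to right, is a [2+2] cycloaddition of a ketene with an alkyne to a cyclobutenone. In the ketene `O=[C:1]=[C:7](Cl)Cl`, C7 carries two chlorine atoms and a double bond to C1, and C1 carries a double-bonded oxygen as well. In the alkyne `[CH:6]#[CH:2]`, C6 and C2 each carry one hydrogen atom and share a triple bond. The product `O=[C:1]1[C:7](Cl)(Cl)[CH:2]=[CH:6]1` is a cyclobutenone, a ring of four carbon atoms. Two bonds are new on this side: C7-C2 and C1-C6. No bond is gone altogether. C7-C1 drops to a single bond, and C6-C2, triple in the alkyne, is the double bond of the ring.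

Electronic energies in the gas phase are used throughout; a reaction energy is the difference between the separate, relaxed molecules of the two sides; one set of geometries, optimised at B3LYP-D3(BJ)/def2-SVP, serves both levels. This step's reaction energy is -51.3 kcal/mol at M06-2X/def2-TZVP and -54.2 kcal/mol at ωB97M-V/def2-TZVP, a shift of -2.9 kcal/mol. Among the 76 steps counted for this class, the same change of level shifts the reaction energy by -3.7 kcal/mol in the median, by -4.7 kcal/mol to -2.7 kcal/mol in eight of ten; this step is among those counted and lies inside that span. With a further step of this class in hand, the class's rule gives its reaction energy at ωB97M-V/def2-TZVP as the one at M06-2X/def2-TZVP less 3.7 kcal/mol, usually to within 1.0 kcal/mol, as far as that span reaches from the median; that margin is on the change of level alone. This step by the rule: -51.3 kcal/mol less 3.7 kcal/mol comes to -55.0 kcal/mol, against -54.2 kcal/mol at ωB97M-V/def2-TZVP, a gap of 0.8 kcal/mol, inside the margin.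

How often such an estimate holds was counted on some computed cases of the class; for further cases it may hold less often.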